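A: The step as drawn is `CN1S(c2ccc(Cl)cc2C(=C1O)C(N(C[CH:5]=[CH2:8])c1[c:9]cc(Br)cc1Br)=O)(=O)=O>>[CH:5]1[CH2:8][c:9]2cc(Br)cc(c2N(C1)C(=O)C1=C(O)N(C)S(=O)(c2c1cc(cc2)Cl)=O)Br`. In the reactant, C9 carries the radical on the aryl ring, next to the ring carbon that bears the amide nitrogen. The other ortho position carries a bromine. The same nitrogen carries the allyl group, with C5 and C8 as its double bond and C8 as the terminal methylene.

B: Which bonds change?

A: C8-C9 forms, and C8-C5 turns into a single bond. The drawn product has its radical on C5.

A: The drawing shows a closure of a six-membered ring by an aryl radical onto an allyl group.

B: What would one expect from the structures alone?

A: The forecaster reasoned that an aryl radical would be very reactive. It expected a strong carbon-carbon bond to replace a pi bond, so the transition state should be early. The forecaster reasoned that the tether would add some cost, because the closure should bring C8 into line with the radical orbital. The barrier should carry that cost on top of the intrinsic one for addition to a terminal methylene carbon. It expected the forming bond to remain long, a little tighter than in the intermolecular case because of the tether.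

B: What does the calculation show for the forming bond?

A: The saddle point has C8-C9 at 2.34 Å in the transition state, beside C8-C5 at 1.34 Å at the saddle. The forecast of 2.32 Å for C8-C9 was 0.02 Å too short.

B: And the alkene bond in the reactant and the two bonds in the product?

A: The reactant has C8-C5 at 1.32 Å at the path's reactant end. Next comes C8-C5 measuring 1.49 Å at the product end, with a C8-C9 separation of 1.51 Å at the product end.

B: How high does the barrier lie?

A: The origin of the energies and geometries is OrbMol v2, a neural network potential. Counting starts at the path's first minimum, with gas-phase electronic energy. This step has a 3.4 kcal/mol barrier. The blind forecast of 7.5 kcal/mol for the barrier came out 4.1 kcal/mol too high. The path was traced from a single starting conformer.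

B: Where does the step end?

A: The ring closure comes out with a reaction energy of -40.9 kcal/mol from one end of the path to the other. The potential was fitted to ωB97M-V with def2-TZVPD.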